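Both reactions bring the same three-atom molecule, `[CH:4]#[N+:9][S-:5]`, onto a trisubstituted alkene. Its ends are C4, a carbon bearing one hydrogen, and S5, with N9 between them; N9 carries a formal positive charge and S5 a formal negative one. The alkene is `C[C:8](C)=[CH:2]C(=O)N(C)C` in the dimethylcarbamoyl member and `C[C:8](C)=[CH:2]c1ccncc1` in the 4-pyridyl member. The two alkenes share C8 with its two methyl groups, and they differ in the group on C2 alone. That group sits directly on a reacting atom: S5-C2 forms at C2, and C4-C8 forms at C8. Then C8-C2 drops to a single bond, and C4-N9 drops from a triple to a double bond. In the dimethylcarbamoyl member C2 is bonded to a carbonyl carbon that carries the dimethylamino nitrogen. In the 4-pyridyl member C2 is bonded to the ring carbon opposite the ring nitrogen. The drawn products are the rings `CN(C)C(=O)[C@@H]1SN=CC1(C)C` and `CC1(C)C=NS[C@H]1c1ccncc1`.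

The forecaster reasoned that the filled orbital of the three-atom molecule lay high on sulfur, so that the barrier should hang on how well the group on C2 accepts electron density. The carbonyl of the dimethylcarbamoyl group was expected to pull the empty alkene orbital down and to carry negative character from C2 onto oxygen. The forecaster thought that the 4-pyridyl group would spread its acceptance over a whole ring and would lose some conjugation as C2 pyramidalises. The forecaster concluded that the dimethylcarbamoyl member would have the lower barrier. It expected the margin to be small because the pyridyl ring would itself be a respectable acceptor.

Energies are given in electronic energy at ωB97M-V/def2-TZVP//B3LYP-D3(BJ)/def2-SVP in the gas phase, unless something else is named, and a barrier is counted from the separated molecules. The blind forecast that the dimethylcarbamoyl member would have the lower barrier holds: the barrier in electronic energy above the separated molecules at ωB97M-V/def2-TZVP//B3LYP-D3(BJ)/def2-SVP in the gas phase for the dimethylcarbamoyl member, 10.2 kcal/mol, is lower than that for the 4-pyridyl member, 12.0 kcal/mol. On the size of the gap, the blind forecast of 1.5 kcal/mol for the gap by which the dimethylcarbamoyl member would lie below the other, both barriers taken in electronic energy above the separated molecules at ωB97M-V/def2-TZVP//B3LYP-D3(BJ)/def2-SVP in the gas phase, came out 0.3 kcal/mol too small, which counts as a hit. With the 4-pyridyl group in place of the dimethylcarbamoyl group on C2, the barrier in electronic energy above the separated molecules at ωB97M-V/def2-TZVP//B3LYP-D3(BJ)/def2-SVP in the gas phase of the 4-pyridyl member lies 1.8 kcal/mol above that of the dimethylcarbamoyl member.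

Now the two transition states, where bond orders are Wiberg bond orders in the IAO basis, at B3LYP-D3(BJ)/def2-SVP. Two bonds form in each member. How far have C4-C8 and S5-C2 come at each transition state, and how evenly? The two members are about the same in the mean share of their change in bond order that the two forming bonds have made, the share of its change in bond order that C4-C8 has made, the share of its change in bond order that S5-C2 has made and the synchronicity, all at the transition state. As for the position along the path, the transition state is early in both members.

Where the step ends is the next question: at the two rings, the reaction energy in electronic energy between the separate, relaxed molecules of the two sides at ωB97M-V/def2-TZVP//B3LYP-D3(BJ)/def2-SVP in the gas phase for the 4-pyridyl member, -50.9 kcal/mol, is lower than that for the dimethylcarbamoyl member, -49.3 kcal/mol. For the method that supplied the geometries, the barrier in electronic energy above the separated molecules at B3LYP-D3(BJ)/def2-SVP in the gas phase for the dimethylcarbamoyl member, 4.6 kcal/mol, is lower than that for the 4-pyridyl member, 6.3 kcal/mol.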